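`C[CH:9]=[O:2].[H]/N=[C:3](/C)[CH:4]=C`

What sits on the reacting atoms as drawn? In acetaldehyde, C9 is the carbonyl carbon: it bears a methyl group and a hydrogen, and O2 is its doubly bonded oxygen. In the other molecule, C3 is an imine carbon: it bears a methyl group, a doubly bonded nitrogen that carries one hydrogen, and C4, the inner carbon of a vinyl group. C4 itself carries one hydrogen and is doubly bonded to a terminal methylene. The reaction as drawn is `C[CH:9]=[O:2].[H]/N=[C:3](/C)[CH:4]=C>>[H]/N=[C:3](/C)[O:2][C@@H:9](C)[CH:4]=C`.

The bonds that change in this step: a carbon-carbon bond forms, a carbon-oxygen bond forms, a carbon-carbon bond breaks and a carbon-oxygen double bond becomes a single bond; the members of its class, steps that start from two molecules, drawn from a public data set and recomputed here, share this pattern. For the class it counts which bonds change and which of them share an atom, nothing else in the molecules; no member has more than 10 non-hydrogen atoms.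

Which atoms exchange partners? C4-C9 forms and C3-C4 breaks: the vinyl group passes from C3 to C9. C3-O2 forms, and C9-O2 drops to a single bond. At the saddle point, C3, C4, C9 and O2 form a ring of four atoms.

What is new in the product? O2 now links C3 and C9. C3 bears O2 in place of C4. C9 bears O2, the vinyl group, its methyl group and a hydrogen, and it is a stereocentre, drawn with one configuration.

Barriers from the separated molecules, in electronic energy, in the gas phase, on geometries optimised at B3LYP-D3(BJ)/def2-SVP.

79.8 kcal/mol at B3LYP/def2-SVP, 74.2 kcal/mol at B3LYP-D3(BJ)/def2-SVP: this step's barrier moves by -5.6 kcal/mol between the two. The 73 steps of its class computed alike show -5.4 kcal/mol in the median for that change, eight of ten between -7.3 kcal/mol and -4.3 kcal/mol: this step lies inside that span. Take the barrier at B3LYP/def2-SVP of a next step computed alike and add the median of its class; the barrier at B3LYP-D3(BJ)/def2-SVP should lie within 1.9 kcal/mol of that: of the steps counted, eight of ten or more bear that out. With nothing added this step's barriers at B3LYP/def2-SVP and at B3LYP-D3(BJ)/def2-SVP lie 5.6 kcal/mol apart; the sum with the median, 74.4 kcal/mol, is 0.2 kcal/mol off, within the allowance. This step is one of the 73 steps counted.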